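Let us put the starting ring on the board, `N#C[c:5]1[n:7][cH:2][cH:4][nH:8]1`, and read what sits where. It is a ring of five atoms: C5, N7, C2, C4 and N8. C5 carries the cyano group and is flanked by both ring nitrogens. N7 has no hydrogen. N8 carries one. C2 and C4 each carry a hydrogen and are joined to each other, C2 on the N7 side, C4 on the N8 side.

Now the product, `[H]/[N:8]=[CH:4]\[CH:2]=[N+:7]=[C:5]=C=[N-]`. The ring is gone and we have an open chain. N8, still with its hydrogen, is at one end, joined only to C4. The chain then runs through C4, C2 and N7 to C5, and on through the two atoms that were the cyano group. As drawn, N7 has a formal positive charge and the terminal nitrogen a formal negative one.

So we list the bonds. C5-N8 breaks, and that is the one bond drawn in the ring and absent from the chain. C4-N8 and C2-N7 rise to double bonds, C2-C4 drops to a single bond, and C5-N7 stays a double bond in both drawings, so we give it no word of our own. In the resonance form drawn for the chain, the bond from C5 to the cyano carbon also rises to a double bond, and the cyano triple bond drops to a double bond. No atom leaves and no hydrogen moves; the hydrogen on N8 stays on N8. The reacting atoms are the five ring atoms themselves.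

What is open? How long is C5-N8 at the top of the path, and what bond order is left in it there? Where along the bond changes does the transition state lie? How high is the barrier? And where does the energy stand once the bond changes are over?

Two conventions come before any number. For the bonds, bond orders are Wiberg bond orders in the IAO basis. For the energies, what follows is electronic energy at B3LYP-D3(BJ)/def2-SVP in the gas phase wherever nothing else is named, with each barrier counted from the minimum at the reactant end of the path.

We walk from the ring toward the chain and keep our eyes on the gap between the carbon that bears the cyano group and the nitrogen that bears the hydrogen. We stop at the top of the path, where the calculation gives the following for that gap: 59% into the stretch of the path in which the bonds change, the electronic energy at B3LYP-D3(BJ)/def2-SVP in the gas phase stands at 76.9 kcal/mol above the minimum at the reactant end of the path; C5-N8 is 2.28 Å long (bond order 0.39). As for where that places the saddle point, judged by how far the bond changes have come, the transition state is late.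

The height of the climb, then. For the path itself the calculation gives a barrier of 76.9 kcal/mol in electronic energy above the minimum at the reactant end of the path at B3LYP-D3(BJ)/def2-SVP in the gas phase. On the same geometries, the second method gives a barrier of 84.2 kcal/mol in electronic energy above the minimum at the reactant end of the path at ωB97M-V/def2-TZVP//B3LYP-D3(BJ)/def2-SVP in the gas phase.

Does anything happen in separate phases on the way? According to the calculation, the path has a single stage.

What remains is the far end of the stretch. There we look once again at the distance from C5 to N8 and at where the open chain stands in energy, and the calculation has it that 100% into the stretch of the path in which the bonds change, the electronic energy at B3LYP-D3(BJ)/def2-SVP in the gas phase stands at 68.6 kcal/mol above the minimum at the reactant end of the path; C5-N8 is 2.81 Å long (bond order 0.13).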